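`C[C@:1]1(c2ccccn2)[CH2:5][O:4][C:9]1=O`

Notes to self: read the drawing before anything else. C1 carries a methyl group and a pyridine ring, attached through the ring carbon next to the nitrogen. C1 has no hydrogen: its neighbours are the methyl carbon, the pyridine carbon, C5 and C9. C5 is a methylene carbon, bonded to C1 and to O4. O4 is the ring oxygen, bonded to C5 and to C9. C9 is the carbonyl carbon, and it closes back onto C1. The reactant holds a ring of four atoms.

As drawn: `C[C@:1]1(c2ccccn2)[CH2:5][O:4][C:9]1=O>>C[C:1](c1ccccn1)=[C:9]=O.[CH2:5]=[O:4]`.

As drawn, from left to right, this step is a [2+2] cycloreversion of a beta-lactone to a ketene and a carbonyl compound.

Reading across the arrow, the ring is gone and two molecules stand on the right. C1 and C9 end up in the ketene, with the methyl group and the pyridine ring still on C1. C5 and O4 end up as formaldehyde. C1-C5 breaks and O4-C9 breaks. C1-C9 rises to a double bond, and C5-O4 rises to a double bond. That is every bond of the ring.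

What would one expect from the structures alone? The forecaster reasoned that the two fragments should lie above the closed ring in energy. That should push the transition state toward the product side, and a late transition state was expected.

The substituents on C1 should matter for the sequence. Stretching C1-C5 would leave partial radical or carbanion character on C1, and the pyridine ring would delocalize it. The forecaster thought C9 could then start to take on ketene geometry while O4-C9 still stood. Breaking O4-C9 would instead leave an alkoxide-like oxygen on a methylene group with nothing to stabilize it, and it would leave an acylium-like centre at C9. The forecaster concluded that C1-C5 should run ahead of O4-C9.

With the two cleavages that staggered, the path should run in two stages. The forecaster pictured the carbon-carbon bond opening, and it expected the carbon-oxygen bond to release formaldehyde only then. Losing two sigma bonds and making a ketene should be costly. It guessed one figure for the barrier from that.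

Time to walk the path. What follows is electronic energy at B3LYP-D3(BJ)/def2-SVP in the gas phase wherever nothing else is named, with each barrier counted from the minimum at the reactant end of the path. Bond orders are Wiberg bond orders in the IAO basis.

The things to watch are the two ring bonds that break, C1-C5 and O4-C9, with a length and a bond order for each. 50% into the stretch of the path in which the bonds change, the electronic energy at B3LYP-D3(BJ)/def2-SVP in the gas phase stands at 42.5 kcal/mol above the minimum at the reactant end of the path; C1-C5 is 2.00 Å long (bond order 0.68), O4-C9 is 1.51 Å long (0.80).

Do the two ring bonds change together or one after the other? Each bond has its own marker on the path. C1-C5 reaches half of its change at 63% of the stretch of the path in which the bonds change, and O4-C9 reaches half of its change at 65% of that stretch.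

Next, the saddle point. Where does it lie? The transition state lies at 73% of that stretch. At the transition state, C1-C5 and O4-C9 are about equally far along. The blind forecast that the transition state would be late holds: judged by how far the bond changes have come, the transition state is late.

Just past the saddle point, the same two bonds get another look. 74% into the stretch of the path in which the bonds change, the electronic energy at B3LYP-D3(BJ)/def2-SVP in the gas phase stands at 57.2 kcal/mol above the minimum at the reactant end of the path; C1-C5 is 2.27 Å long (bond order 0.30), O4-C9 is 1.91 Å long (0.33). At 74% of that stretch the path is not yet at its end: the energy there lies 27.7 kcal/mol above the minimum at the product end of the path. The step comes with a reaction energy in electronic energy between the minima at the two ends of the path at B3LYP-D3(BJ)/def2-SVP in the gas phase that comes to 29.5 kcal/mol.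

How high is the climb from the reactant end? The calculation gives a barrier in electronic energy above the minimum at the reactant end of the path at B3LYP-D3(BJ)/def2-SVP in the gas phase that comes to 57.2 kcal/mol. Beside that stands a barrier in electronic energy above the minimum at the reactant end of the path at ωB97M-V/def2-TZVP//B3LYP-D3(BJ)/def2-SVP in the gas phase that comes to 63.2 kcal/mol. For the height, the blind forecast of 48.0 kcal/mol for the barrier in electronic energy above the minimum at the reactant end of the path at B3LYP-D3(BJ)/def2-SVP in the gas phase was 9.2 kcal/mol too low.

The shape of the path comes next. The blind forecast that the path would run in two stages does not hold: the path runs in one stage.

Last, the sequence. The forecast that C1-C5 would change before O4-C9 along the path stays open: the calculation does not settle it.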